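The question is which bonds change in the reaction `CC(C)/[CH:9]=[S+:7]/[O-:6].CC(=O)OCC[C:2]#[CH:5]>>CC(=O)OCC[C:2]1=[CH:5][C@H:9](C(C)C)[S:7][O:6]1` and how high its barrier is.

The ring of atoms in which the bonds change has five members at the saddle point: C9, S7, O6, C2 and C5. Three of these atoms come from `CC(C)/[CH:9]=[S+:7]/[O-:6]`, drawn with a double bond between C9 and S7, a positive formal charge on S7 and a negative formal charge on O6. C9 also carries one hydrogen and the isopropyl group. The other two atoms come from the alkyne `[CH:5]#[C:2]CCOC(C)=O`, where a triple bond joins C2 and C5. C5 is the terminal carbon and carries one hydrogen. C2 carries a chain of two methylene groups that ends at the oxygen of an acetate ester. This ester group stands apart from the reacting atoms, and no bond in it changes.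

The drawn product `CC(=O)OCC[C:2]1=[CH:5][C@H:9](C(C)C)[S:7][O:6]1` tells which end goes where. O6 is bonded to C2, the carbon with the side chain, and C9 is bonded to C5, the carbon with the hydrogen. So two bonds form, C9-C5 and O6-C2, and no bond breaks. C9-S7 drops to a single bond, and C5-C2 drops to a double bond. The product as drawn has a five-membered ring of O6, C2, C5, C9 and S7, with the double bond between C2 and C5 inside it. Neither S7 nor O6 carries a formal charge there. C9 is now a stereocentre, drawn with one configuration and bearing hydrogen, the isopropyl group, S7 and C5.

Energies are electronic, at B3LYP-D3(BJ)/def2-SVP; the barrier is counted from the complex of the two partners; each number in a solvent rests on single points at the gas-phase geometries and is set against the gas phase; 0.5 kcal/mol or less counts as about the same. For this step the calculation gives a barrier of 19.1 kcal/mol in the gas phase. C9-C5 is the one new carbon-carbon bond of the step, and O6-C2 is the one new carbon-oxygen bond. In acetonitrile the conductor-like model lowers the barrier by 1.3 kcal/mol and SMD lowers it by 1.4 kcal/mol. In toluene the conductor-like model lowers the barrier by 0.6 kcal/mol and SMD lowers it by 0.7 kcal/mol. Of the two solvents in the conductor-like model, acetonitrile gives the lower barrier, by 0.7 kcal/mol. Charges are IAO charges. The labelled atoms are C9, S7 and O6 of the isopropyl-bearing partner and C2 and C5 of the alkyne; at them C9-C5 and O6-C2 form, C9-S7 drops to a single bond and C5-C2 drops to a double bond. At the transition state the labelled atoms bear 0.33 e less charge, signs aside, than at the reactant end of the path. Of every 100 steps computed alike whose labelled atoms bear over 0.10 e less charge, signs aside, at the transition state, acetonitrile in the conductor-like model lowers the barrier in 31, leaves it about the same in 35 and raises it in 34: this step is one of the 31 with the lower barrier; in SMD acetonitrile lowers this step's barrier. The def2-SVP basis is too small for the bonds of oxidised sulfur. B3LYP-D3(BJ)/def2-SVP puts this step's gas-phase barrier too low: on the same geometries ωB97M-V/def2-TZVP gives 26.5 kcal/mol.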